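In `CO[B:3](OC)[CH2:5]/[CH:6]=[CH:8]/C=O>>CO[B:3](OC)[C@H:8](C=O)[CH:6]=[CH2:5]`, the bond to be made is B3-C8 and the bond to be broken is B3-C5. As drawn, from left to right, this step is a 1,3-borotropic shift of an allylboron compound.

What is the starting molecule? It is a neutral, open-chain compound. Boron atom B3 carries two methoxy groups through two boron-oxygen bonds, and its third bond runs to the methylene carbon C5. From C5 the carbon chain continues to C6, and C6 is joined to C8 by a double bond, drawn with C5 and the formyl group on opposite sides of it. The aldehyde carbon is bonded directly to C8.

What sits at each reacting atom? B3 bears the two methoxy groups and C5, which makes three bonds at boron as drawn. C5 bears two hydrogens, C6 bears one hydrogen, and C8 bears one hydrogen and the formyl group.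

Which bonds change besides the two at boron? The three carbons C5, C6 and C8 form the allyl unit, with boron on C5 in the reactant and on C8 in the product. Within that unit, C5-C6 rises to a double bond and C6-C8 drops to a single bond. The methoxy groups and the formyl group keep their bonds.

What is new in the product? It has the B3-C8 bond and a terminal vinyl group whose methylene end is C5. C8 now bears boron, the formyl group, the vinyl group and a hydrogen, which makes it a stereocentre, drawn as a single configuration.

The geometries come from B3LYP-D3(BJ)/def2-SVP; the barriers, electronic energies in the gas phase, count from the reactant at its lowest located minimum. This step's barrier reads 38.5 kcal/mol at B3LYP-D3(BJ)/def2-SVP and 39.0 kcal/mol at ωB97M-V/def2-TZVP, a move by +0.5 kcal/mol. The class's own record, 131 steps computed alike: a median move of -1.6 kcal/mol, eight of ten from -2.9 kcal/mol to -0.5 kcal/mol: this step lies over the upper end of that span. A next step of this class computed alike: its barrier at B3LYP-D3(BJ)/def2-SVP plus the class's median, give or take 1.3 kcal/mol, is what to expect at ωB97M-V/def2-TZVP: it held in eight of ten or more of these steps. For this step the sum did not come within the allowance: 36.9 kcal/mol, 2.1 kcal/mol from its barrier at ωB97M-V/def2-TZVP; without the median added the miss is 0.5 kcal/mol; this step is itself among the 131 steps counted.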